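On seeing `O/[N:1]=[CH:9]/O.C/[CH:3]=[CH:6]\C>>C[CH:3]1[CH:6](C)[N:1](O)[CH:9]1O`, the forecaster thought of a thermal cycloaddition that would join a carbon-nitrogen double bond to a carbon-carbon double bond. Partner A is `C/[CH:3]=[CH:6]\C`, which bears C3 and C6, and partner B is `O/[CH:9]=[N:1]/O`, which bears N1 and C9. The drawn product holds a four-membered ring. C3 and C6 each carry a methyl group in it, and N1 and C9 each carry a hydroxyl group. C3-C9 and C6-N1 are the two bonds that form.

The forecaster reasoned that a concerted suprafacial addition of two pi systems would be orbitally disfavored. It expected one bond to lead the ring closure while the other trailed. The forecaster argued that poor orbital overlap in a four-membered ring would cost energy, and it assumed that the hydroxyl and methyl groups would offer no conjugating activation. The forecaster reasoned that C9 would be the electrophilic end of its double bond because it bears a hydroxyl group and is bonded to nitrogen. The oxygen on N1 should help that nitrogen carry negative character. Either carbon of the symmetric partner could attack in this picture. Positive character should develop at C6 once C3 bonds to C9, and N1 should then close onto C6. The forecaster concluded that C3-C9 would be the advanced bond at the saddle point and that C6-N1 would remain long. The forecaster judged that the transition state would be central.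

The calculation locates a saddle point with a single imaginary frequency of 1182i cm-1. Along the path the bonds change in one stage. The optimised structure has a C3-C9 distance of 2.00 Å at the transition state, set beside a C3-C9 distance of 1.54 Å at the product end of the path. The blind forecast of 2.05 Å for C3-C9 at the transition state is 0.05 Å longer than the calculated value and counts as a hit. The remaining new bond stands at a C6-N1 distance of 2.18 Å, beside a C6-N1 distance of 1.49 Å at the product end of the path. On this distance, the blind forecast of 2.45 Å for C6-N1 at the transition state is 0.27 Å longer than the calculated value.

The geometry leaves open how the electrons have been redistributed, and the next question concerns the bonds themselves. For that question, bond orders are Wiberg bond orders in the IAO basis and charges are IAO charges, at B3LYP-D3(BJ)/def2-SVP. The two new contacts carry a bond order of 0.40 for C3-C9 at the transition state and a bond order of 0.23 for C6-N1. The two drawn double bonds stand at a bond order of 1.22 for C6-C3 and a bond order of 1.15 for C9-N1. C3-C9 has covered 42% of the way to its product bond order, and C6-N1 has covered 24% of the way to its product bond order. The two forming bonds have made 33% of their change in bond order on average. The blind forecast that the transition state would be central does not hold: this is an early transition state.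

The imaginary mode can be read in the same terms: C3-C9 makes up 73% of the stretching of the two forming bonds in the imaginary mode, and C6-N1 makes up 27% of the stretching of the two forming bonds in the imaginary mode. Charge is the next matter, taken one partner at a time. Between the two molecules, partner A has given up 0.17 e of charge at the transition state, and partner B has taken up 0.17 e of charge at the transition state. Within partner A, the path has C3 with a charge of -0.14 e at the reactant end of the path, then C3 with a charge of -0.26 e at the transition state. Its other reacting carbon appears as C6 with a charge of -0.14 e at the reactant end of the path, then C6 with a charge of 0.08 e at the transition state. Within partner B, the nitrogen appears as N1 with a charge of -0.21 e at the reactant end of the path, then N1 with a charge of -0.41 e at the transition state. The carbon bonded to it appears as C9 with a charge of 0.21 e at the reactant end of the path, then C9 with a charge of 0.32 e at the transition state.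

Energies come next, and the convention needs stating before any of them. What follows is electronic energy at ωB97M-V/def2-TZVP on geometries from B3LYP-D3(BJ)/def2-SVP in the gas phase wherever nothing else is named, with each barrier counted from the separated molecules. The cost of deforming each molecule into its saddle-point shape is the place to begin. The electronic distortion energy of partner B at B3LYP-D3(BJ)/def2-SVP in the gas phase, 25.3 kcal/mol, is larger than that of partner A, 9.7 kcal/mol. Between the deformed molecules the calculation has an electronic interaction energy of 27.3 kcal/mol between the two distorted partners at the transition state at B3LYP-D3(BJ)/def2-SVP in the gas phase. The barrier itself remains. With the saddle point and the minima on both sides kept as optimised at B3LYP-D3(BJ)/def2-SVP, the barrier in electronic energy above the separated molecules in the gas phase comes to 62.4 kcal/mol at B3LYP-D3(BJ)/def2-SVP, 65.5 kcal/mol at M06-2X/def2-TZVP and 64.6 kcal/mol at ωB97M-V/def2-TZVP. The blind forecast of 38.0 kcal/mol for the barrier in electronic energy above the separated molecules at ωB97M-V/def2-TZVP//B3LYP-D3(BJ)/def2-SVP in the gas phase lies 26.6 kcal/mol under the calculated value.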